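One molecule is the same in both reactions: `CC(=O)/[CH:3]=[N+:2](/C)[O-:1]`. An acetyl group stands on C3 and a methyl group on N2, while O1 carries the formal negative charge. Its partner in one reaction is `c1ccc([C:6]#[CH:8])nc1`, with a terminal triple bond between C6 and C8 and a 2-pyridyl group on C6. That step is drawn as `CC(=O)/[CH:3]=[N+:2](/C)[O-:1].c1ccc([C:6]#[CH:8])nc1>>CC(=O)[C@@H:3]1[N:2](C)[O:1][C:6](c2ccccn2)=[CH:8]1`. In the other reaction, `CC(=O)/[CH:3]=[N+:2](/C)[O-:1].COB(OC)[C:6]#[CH:8]>>COB(OC)[C:6]1=[CH:8][C@@H:3](C(C)=O)[N:2](C)[O:1]1`, a dimethoxyboryl group takes the place of the 2-pyridyl group.

Where does the change sit? In both reactions O1-C6 forms at C6 and C3-C8 forms at C8. Each product holds a ring of five atoms. The varied group sits directly on a reacting atom.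

The forecaster reasoned that the acetyl group would make the shared molecule electron-poor. The forecaster judged the 2-pyridyl group to be only a mild acceptor. The forecaster argued that the empty p orbital on boron would keep the dimethoxyboryl group a strong acceptor despite its two methoxy groups. It expected that boron to take up the negative character developing at C6. The forecaster concluded that the dimethoxyboryl member should have the lower barrier, and it guessed a figure for the gap as well.

Energies are given in electronic energy at ωB97M-V/def2-TZVP//B3LYP-D3(BJ)/def2-SVP in the gas phase and a barrier is counted from the separated molecules, unless something else is named. The blind forecast that the dimethoxyboryl member would have the lower barrier holds: the barrier in electronic energy above the separated molecules at ωB97M-V/def2-TZVP//B3LYP-D3(BJ)/def2-SVP in the gas phase for the dimethoxyboryl member, 9.2 kcal/mol, is lower than that for the 2-pyridyl member, 11.0 kcal/mol. On the gap itself, the blind forecast of 3.0 kcal/mol for the gap by which the dimethoxyboryl member would lie below the other, both barriers taken in electronic energy above the separated molecules at ωB97M-V/def2-TZVP//B3LYP-D3(BJ)/def2-SVP in the gas phase, came out 1.2 kcal/mol too large, which counts as a hit.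

In the calculation, the barrier in electronic energy above the separated molecules at ωB97M-V/def2-TZVP//B3LYP-D3(BJ)/def2-SVP in the gas phase of the 2-pyridyl member lies 1.8 kcal/mol above that of the dimethoxyboryl member. Set beside that, the barrier in electronic energy above the separated molecules at B3LYP-D3(BJ)/def2-SVP in the gas phase for the dimethoxyboryl member, 4.3 kcal/mol, is lower than that for the 2-pyridyl member, 6.7 kcal/mol.

What do the two transition states look like? The varied group stands on C6, and the bond to ask about is O1-C6, the one that closes onto that atom. O1-C6 at the transition state of the dimethoxyboryl member, 2.31 Å, is longer than that bond at the transition state of the 2-pyridyl member, 2.24 Å. The other new bond closes at C8, the atom at the other end of the triple bond. C3-C8 at the transition state of the 2-pyridyl member, 2.06 Å, is longer than that bond at the transition state of the dimethoxyboryl member, 1.98 Å.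

By bond order is meant the Wiberg bond order in the IAO basis, at B3LYP-D3(BJ)/def2-SVP. How far have the two bonds come on that measure? The mean share of their change in bond order that the two forming bonds have made at the transition state of the dimethoxyboryl member, 34%, and that at the transition state of the 2-pyridyl member, 32%, are about the same. Bond by bond, at the transition state of the dimethoxyboryl member, C3-C8 is further along than O1-C6, and at the transition state of the 2-pyridyl member, O1-C6 is less advanced than C3-C8.

How evenly do they change? The two saddle points show a synchronicity of 0.69 at the transition state of the dimethoxyboryl member and a synchronicity of 0.74 at the transition state of the 2-pyridyl member. And where on the path do they lie? The transition state is early in both members.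

Where does the step end? The reaction energy in electronic energy between the separate, relaxed molecules of the two sides at ωB97M-V/def2-TZVP//B3LYP-D3(BJ)/def2-SVP in the gas phase for the 2-pyridyl member, -53.7 kcal/mol, is lower than that for the dimethoxyboryl member, -45.1 kcal/mol.

Does the barrier go along with the O1-C6 distance at the transition state in this pair? In this pair the lower barrier in electronic energy above the separated molecules at ωB97M-V/def2-TZVP//B3LYP-D3(BJ)/def2-SVP in the gas phase goes with the longer O1-C6 distance at the transition state.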